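On seeing the structures, the forecaster thought of a methane molecule leaving from a single carbon. Look at what it had in front of it. The reactant is `CC(=O)[NH:6][CH2:1][CH3:3]`, an amide whose nitrogen N6 carries an ethyl group. The carbon C1 of that group is bonded to N6, to the methyl carbon C3 and to the hydrogen H1. On the product side you find `CC(=O)[NH+:6]=[CH-:1]` and methane, `[CH4:3]`. So C3-C1 breaks, C1-H1 breaks, and C3-H1 forms. The whole reaction reads `CC(=O)[NH:6][CH2:1][CH3:3]>>CC(=O)[NH+:6]=[CH-:1].[CH4:3]`. In the drawn product C1 carries a formal negative charge and N6 a formal positive one, with a double bond between them.

How did the forecaster get from there to a barrier? It reasoned backwards from the product side. The forecaster pictured what remains on C1 as a carbene that the lone pair on N6 would support. It reasoned that the acetyl group on N6 should compete for that lone pair, so the support would be weakened. The forecaster therefore expected a product side of high energy. It then thought about the reverse reaction, in which the carbene would insert into a bond of methane. The forecaster argued that a carbene of this supported kind should need an activation energy of its own for that insertion. The barrier it guessed for the forward reaction would be the reaction energy with that reverse barrier on top.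

And the geometry? The forecaster expected H1 to bridge the two carbons at the transition state, partly bound to both. It guessed that C1-H1 would be stretched from its normal value. It guessed that C3-H1 would be a little the shorter of the two, though longer than a normal bond of methane.

What about the look of the transition state? The forecaster reasoned that a reaction costing so much energy should have a transition state like the product. It pictured the methyl group as largely detached and the carbene character at C1 as developed, and it concluded that the transition state would be late.

The data set of Grambow, Pattanaik and Green reports no path followed down from this saddle point; it checked that the motion of the imaginary mode fits the bonds that change. The saddle point and the energies at B97-D3/def2-mSVP are the set's: electronic energies in the gas phase, each side as the set optimised it, the molecules of a side together as one complex. Ours, at B3LYP-D3(BJ)/def2-SVP on the set's geometries, are the bond orders (Wiberg, IAO basis), the IAO charges and any energy named at that level.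

Begin with the geometry, as you always do. The three reacting atoms C1, C3 and H1 form a ring of three atoms at the saddle point, and the vibrational analysis there has a single imaginary frequency of 1072i cm-1. Where does the hydrogen sit? Take its new partner and you find C3-H1 measuring 1.43 Å at the transition state, against C3-H1 measuring 1.10 Å in the products' complex. On this bond, the blind forecast of 1.30 Å for C3-H1 at the transition state came out 0.13 Å too short, which counts as a hit. Now turn to the carbon that H1 is bonded to in the reactant. The optimised structures have C1-H1 measuring 1.10 Å in the reactant and C1-H1 measuring 1.22 Å at the transition state. The forecast of 1.35 Å for C1-H1 came out 0.13 Å too long, which counts as a hit. Set the two contacts of H1 side by side: C3-H1 at the transition state, 1.43 Å, is longer than C1-H1, 1.22 Å. So the guess that C3-H1 would be the shorter of the two does not hold. The carbon-carbon bond completes the ring, with C3-C1 measuring 1.53 Å in the reactant and C3-C1 measuring 2.34 Å at the transition state.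

How much bonding is there in this triangle? The bond orders show C3-H1 with a bond order of 0.34, C1-H1 with a bond order of 0.62 and C3-C1 with a bond order of 0.56. Next door to the triangle you have C1-N6 with a bond order of 1.24.

How high is it all? The product side lies at a 63.4 kcal/mol reaction energy. For the way back the calculation gives a 14.8 kcal/mol reverse barrier above the products' complex. The forward climb comes out as a 78.2 kcal/mol barrier above the reactant. Here the blind forecast of 97.0 kcal/mol for the barrier came out 18.8 kcal/mol too high.

One question is left for you: how far has each bond come at the saddle point? Bond by bond, C3-H1 stands at 35% of its change in bond order at the transition state, and C1-H1 stands at 36% of its change in bond order. For the carbon-carbon bond, C3-C1 stands at 46% of its change in bond order. On average the three forming and breaking bonds stand at 39% of their change in bond order. As for the character of the saddle point, the blind forecast that the transition state would be late does not hold: the transition state is early.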